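The forecaster thought at once of a carbon shift tied to a ring closure. The starting material is `[H]/[N:2]=[C:5](\[CH:9]=[C:8](\N)[C:10](N)=[O:4])[CH2:6]O`, and the product is `[NH:2]=[C:5]=[CH:9][C:8]1(N)[O:4][C:10]1(N)[CH2:6]O`. Read off the drawings, the hydroxymethyl carbon C6 leaves the imine carbon C5 and ends up on the amide carbon C10. In bond terms, C6-C5 breaks and C6-C10 forms. The amide oxygen O4 reaches across to the amino-bearing carbon C8, the C8-O4 bond forms, and a three-membered ring of C10, O4 and C8 results. What stays behind on the other side is a cumulated chain running from C9 through C5 to N2, and the C8-C9 and C10-O4 double bonds become single.

The forecaster reasoned that the product gives up a conjugated chain and takes on a small ring and a cumulene. It mistook C6 for a plain primary carbon that would find no support in a bridging position, though C6 bears a hydroxyl group whose oxygen lone pair can support it. The amino groups on C8 and C10 were thought to give a migrating carbon no help. From these points the forecaster expected a barrier above that of ordinary alkyl shifts. The forecaster judged the product costly, so it expected the transition state to be late. The forecaster pictured C6 as bridging almost evenly between its two partners at that point. The new bond to C10 should then already be fairly short, and the old bond to C5 should be stretched to a somewhat greater distance.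

Now to the calculated saddle point, where the reacting atoms form a ring of six. The geometry found there has 2.07 Å for C6-C10 and 2.33 Å for C8-O4 and 2.45 Å for C6-C5 at the transition state. For the electronic side of the matter, charges are IAO charges and bond orders are Wiberg bond orders in the IAO basis, at B3LYP-D3(BJ)/def2-SVP. By that count, C6-C5 has made 78% of its change in bond order at the transition state, and C6-C10 has made 46% of its change in bond order. The ring closure at oxygen is a separate matter: C8-O4 has made 7% of its change in bond order. As for the overall course, the path runs in two stages through a single transition state, with no minimum between them. On the sequence of carbon transfer and oxygen closure, along the path C6-C10 changes before C8-O4.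

The remaining question is how high the climb is. A word on convention comes here: energies are given in electronic energy at ωB97M-V/def2-TZVP//B3LYP-D3(BJ)/def2-SVP in the gas phase, unless something else is named, and a barrier is counted from the minimum at the reactant end of the path. The calculation gives a barrier of 93.8 kcal/mol in electronic energy above the minimum at the reactant end of the path at ωB97M-V/def2-TZVP//B3LYP-D3(BJ)/def2-SVP in the gas phase.

The verdicts can be taken item by item. On the height of the climb: the blind forecast of 65.0 kcal/mol for the barrier in electronic energy above the minimum at the reactant end of the path at ωB97M-V/def2-TZVP//B3LYP-D3(BJ)/def2-SVP in the gas phase came out 28.8 kcal/mol too low. On the place of the saddle point along the path: the blind forecast that the transition state would be late does not hold: the transition state is central. On the new carbon-carbon contact: the blind forecast of 2.00 Å for C6-C10 at the transition state came out 0.07 Å too short, which counts as a hit. On the departing carbon-carbon contact: the forecast of 2.15 Å for C6-C5 came out 0.30 Å too short.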